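`Clc1ccc([C:4]2=[CH:3][CH2:5][CH2:6]2)cc1`

What has to happen to the bonds C5-C6, C5-C3, C4-C6 and C3-C4 in `Clc1ccc([C:4]2=[CH:3][CH2:5][CH2:6]2)cc1>>Clc1ccc([C:4]([CH:3]=[CH2:5])=[CH2:6])cc1`?

As drawn, from left to right, this step is an electrocyclic ring opening of a cyclobutene.

Let us go through the drawn structures bond by bond. C5-C6 breaks, and this single bond of the ring is the one connection between two atoms that is lost altogether. C5-C3 rises to a double bond. C4-C6 rises to a double bond. C3-C4 drops to a single bond. Count what that leaves: one bond breaks, and no two carbons that were unbonded in the reactant become bonded in the product. The other three changes are changes of order between neighbours that stay joined.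

Now look at what sits on these atoms in the reactant. Its ring has four carbons: C4 is joined to C3, C3 to C5, C5 to C6, and C6 back to C4. The one double bond of that ring is C3-C4. C4 bears no hydrogen; it carries the ring's one substituent, a para-chlorophenyl group. C3 bears one hydrogen, while C5 and C6 are methylene carbons with two hydrogens each. The two ends of the bond that breaks are therefore both unsubstituted, and the aryl group stands on C4, the neighbour of C6. No hydrogen changes its carbon, and the benzene ring and its chlorine have no bond on the list of changes.

The product has no four-membered ring. It is an open-chain diene with new double bonds at C5-C3 and C4-C6, methylene ends at C5 and C6, and the aryl group on the inner carbon C4.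

Geometries from B3LYP-D3(BJ)/def2-SVP; on them electronic energies in the gas phase, barriers from the reactant at its lowest located minimum.

From B3LYP-D3(BJ)/def2-SVP to B3LYP-D3(BJ)/def2-TZVP this step's barrier goes from 35.5 kcal/mol to 33.2 kcal/mol: by -2.3 kcal/mol.

In its class, 208 steps computed alike, the same change comes to -2.1 kcal/mol in the median and to between -2.4 kcal/mol and -1.6 kcal/mol in eight of ten: this step lies inside that span.

The barrier at B3LYP-D3(BJ)/def2-SVP with the class's median added came within 0.5 kcal/mol of the barrier at B3LYP-D3(BJ)/def2-TZVP in eight of ten or more of these steps: allow for as much on a next step of the class.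

This step's own sum, 33.4 kcal/mol, misses its barrier at B3LYP-D3(BJ)/def2-TZVP by 0.2 kcal/mol: within the allowance.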